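Look at what sits on or next to the reacting atoms in `C/[N:7]=[N+:3](\C)[N-:4]C.c1cc([C:1]#[CH:9])co1>>C[N:7]1[N:3](C)[N:4](C)[C:1](c2ccoc2)=[CH:9]1`: a methyl group on each of N7, N3 and N4, a furan ring on C1, a hydrogen on C9. As drawn, from left to right, this step is a 1,3-dipolar cycloaddition of an azimine to an alkyne.

What does each molecule bring? The azimine `C/[N:7]=[N+:3](\C)[N-:4]C` is an open chain of three nitrogens, N7, N3 and N4. N7 is joined to N3 by a double bond, and N3 is joined to N4 by a single bond. N3, the middle atom, carries the formal positive charge. N4, at one end of the chain, carries the formal negative charge, and N7, at the other end, carries no formal charge. The alkyne `[CH:9]#[C:1]c1ccoc1` has C1 and C9 joined by a triple bond. C9 is the end of the alkyne and bears its hydrogen. C1 bears the furan ring, a five-membered ring of four carbons and one oxygen, and the ring carbon that holds C1 has no bond to that oxygen.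

Which atoms pair up? The two ends of the nitrogen chain meet the two alkyne carbons. Two bonds form: N7-C9 joins the uncharged end of the chain to the carbon with the hydrogen, and N4-C1 joins the negatively charged end to the carbon with the furan ring. N7-N3 drops to a single bond, and C9-C1 goes from a triple bond to a double bond.

What is new in `C[N:7]1[CH:9]=[C:1](c2ccoc2)[N:4](C)[N:3]1C`? It holds a five-membered ring of three nitrogens and two carbons, and it carries no formal charges. Each nitrogen of the ring bears its methyl group, C1 bears the furan ring and C9 bears its hydrogen.

Barriers from the separated molecules, in electronic energy, in the gas phase, on geometries optimised at B3LYP-D3(BJ)/def2-SVP. 21.8 kcal/mol at B3LYP/def2-SVP, 13.0 kcal/mol at B3LYP-D3(BJ)/def2-SVP: this step's barrier moves by -8.8 kcal/mol between the two. For that change the class's median is -8.8 kcal/mol over 255 steps computed alike; eight of ten lie between -10.2 kcal/mol and -7.4 kcal/mol; this step lies inside that span. A next step of this class computed alike: its barrier at B3LYP/def2-SVP plus the class's median, give or take 1.4 kcal/mol, is what to expect at B3LYP-D3(BJ)/def2-SVP: it held in eight of ten or more of these steps. For this step the sum is 13.0 kcal/mol and the barrier at B3LYP-D3(BJ)/def2-SVP 13.0 kcal/mol: 0.0 kcal/mol apart, within the allowance.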